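Which bonds have to be made and broken in `Fc1cc(F)cc(C[S:1][O:5][CH2:9][C:2]#[CH:8])c1>>Fc1cc(F)cc(C[S@:1]([CH:8]=[C:2]=[CH2:9])=[O:5])c1`? You have to make C8-S1 and break C9-O5. The step drawn here, read from left to right, is a [2,3]-sigmatropic rearrangement of a propargylic sulfenate to an allenyl sulfoxide.

Start with the reactant, `[CH:8]#[C:2][CH2:9][O:5][S:1]Cc1cc(F)cc(F)c1`. What do you see at the reacting atoms? Read along the chain S1, O5, C9, C2, C8. S1 is a divalent sulfur, bonded to O5 on one side and to a benzyl group on the other. That benzyl group has a methylene carbon joined to a benzene ring of six carbons, and two fluorine atoms stand meta to that methylene carbon. O5 carries the propargyl unit: C9 is a methylene carbon, C2 is an inner alkyne carbon, and C8 is the terminal alkyne carbon with its one hydrogen.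

What changes along that chain? C8-S1 forms and C9-O5 breaks. Three further bonds change their order. O5-S1 rises to a double bond. C2-C9 rises to a double bond. C8-C2, drawn as a triple bond in the reactant, drops to a double bond. Do any hydrogens move? None do: C9 keeps its two and C8 keeps its one. At the saddle point, the reacting atoms S1, O5, C9, C2 and C8 form a ring of five atoms.

And what is new in the product, `[CH2:9]=[C:2]=[CH:8][S@:1](=[O:5])Cc1cc(F)cc(F)c1`? S1 is now a sulfoxide sulfur, drawn with a defined configuration, and it bears the benzyl group, a double bond to O5 and the new bond to C8. C8, C2 and C9 make up an allene with C2 at its centre.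

The geometries come from B3LYP-D3(BJ)/def2-SVP; the barriers, electronic energies in the gas phase, count from the reactant at its lowest located minimum. This step's barrier reads 22.0 kcal/mol at B3LYP-D3(BJ)/def2-SVP and 24.2 kcal/mol at ωB97M-V/def2-TZVP, a move by +2.2 kcal/mol. The 65 steps of its class computed alike show +1.4 kcal/mol in the median for that change, eight of ten between 0.0 kcal/mol and +2.8 kcal/mol: this step lies inside that span. For a next step of this class computed alike: add the class's median to the barrier at B3LYP-D3(BJ)/def2-SVP and allow for 1.4 kcal/mol: in eight of ten or more of these steps the sum lay that near the barrier at ωB97M-V/def2-TZVP. For this step the sum is 23.4 kcal/mol and the barrier at ωB97M-V/def2-TZVP 24.2 kcal/mol: 0.8 kcal/mol apart, within the allowance; without the median added the miss is 2.2 kcal/mol; this step is one of the 65 steps counted.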